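What is the barrier of this step, and can it really be quoted as more than one number?

Let us begin with the bonds. In `C[C:6](C)=[N+:9]([O-])[O-].CC(C)[CH:7]=[O:5]>>CC(C)[C@H:7]([C:6](C)(C)[N+:9](=O)[O-])[O-:5]` the one bond to make is C6-C7, and no bond breaks. On the left, C6 carries two methyl groups and a double bond to N9, and N9 bears two oxygens with formal negative charges. C7 is the aldehyde carbon, joined to an isopropyl group and double-bonded to O5. C6-N9 drops to a single bond. C7-O5 drops to a single bond. On the right, C6 has four single bonds, to the two methyl groups, to N9 and to C7, and O5 carries a negative charge, while N9 keeps one oxygen with a double bond and one with a negative charge. As drawn, from left to right, this step is an addition of a nitronate to an aldehyde, the carbon-carbon step of the Henry reaction.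

The structures tell us which atoms meet. They leave the height of the saddle point between those structures open. How high is it? Does the number stay put when the kind of energy changes? And from which starting point is the climb counted?

Let us fix the convention: energies are given in electronic energy at ωB97M-V/def2-TZVP//B3LYP-D3(BJ)/ma-def2-SVP (with p functions on hydrogen) in a conductor-like polarizable continuum model of dimethyl sulfoxide and a barrier is counted from the separated molecules, unless something else is named; the geometries were optimised in that medium too. On that footing the step has a 4.1 kcal/mol barrier in electronic energy above the separated molecules at ωB97M-V/def2-TZVP//B3LYP-D3(BJ)/ma-def2-SVP (with p functions on hydrogen) in a conductor-like polarizable continuum model of dimethyl sulfoxide.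

Now walk along the kinds of energy, one at a time, with the same saddle point and the same separated molecules in view. The bare electronic number is our base. The next entry is a 6.2 kcal/mol barrier in electronic energy with zero-point energy above the separated molecules at ωB97M-V/def2-TZVP//B3LYP-D3(BJ)/ma-def2-SVP (with p functions on hydrogen) in a conductor-like polarizable continuum model of dimethyl sulfoxide. Then comes a 5.4 kcal/mol barrier in enthalpy above the separated molecules at ωB97M-V/def2-TZVP//B3LYP-D3(BJ)/ma-def2-SVP (with p functions on hydrogen) in a conductor-like polarizable continuum model of dimethyl sulfoxide. After that we reach a 19.0 kcal/mol barrier in free energy (harmonic, 1 atm) above the separated molecules at ωB97M-V/def2-TZVP//B3LYP-D3(BJ)/ma-def2-SVP (with p functions on hydrogen) in a conductor-like polarizable continuum model of dimethyl sulfoxide. The treatment of the low modes brings a 19.6 kcal/mol barrier in free energy (low modes after Grimme, 1 atm) above the separated molecules at ωB97M-V/def2-TZVP//B3LYP-D3(BJ)/ma-def2-SVP (with p functions on hydrogen) in a conductor-like polarizable continuum model of dimethyl sulfoxide.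

The standard state is the last setting on this line. The standard state of a free energy for dissolved molecules is the reference condition, a fixed pressure or a fixed concentration, at which each species is taken to stand. The harmonic route now leads to a 17.1 kcal/mol barrier in free energy (harmonic, 1 M) above the separated molecules at ωB97M-V/def2-TZVP//B3LYP-D3(BJ)/ma-def2-SVP (with p functions on hydrogen) in a conductor-like polarizable continuum model of dimethyl sulfoxide. The route through the low modes leads to a 17.7 kcal/mol barrier in free energy (low modes after Grimme, 1 M) above the separated molecules at ωB97M-V/def2-TZVP//B3LYP-D3(BJ)/ma-def2-SVP (with p functions on hydrogen) in a conductor-like polarizable continuum model of dimethyl sulfoxide.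

Every number so far starts from the separated molecules. The two partners also form a complex, and that complex is a starting point of its own. The same saddle point shows a 10.4 kcal/mol barrier in electronic energy above the complex of the two partners at ωB97M-V/def2-TZVP//B3LYP-D3(BJ)/ma-def2-SVP (with p functions on hydrogen) in a conductor-like polarizable continuum model of dimethyl sulfoxide. The free-energy counterpart is a 14.0 kcal/mol barrier in free energy (harmonic, 1 atm) above the complex of the two partners at ωB97M-V/def2-TZVP//B3LYP-D3(BJ)/ma-def2-SVP (with p functions on hydrogen) in a conductor-like polarizable continuum model of dimethyl sulfoxide.

How far apart do the two zeros lie? Counted from the complex of the two partners the barrier in electronic energy at B3LYP-D3(BJ)/ma-def2-SVP (with p functions on hydrogen) in a conductor-like polarizable continuum model of dimethyl sulfoxide is 5.8 kcal/mol higher than counted from the separated molecules. The depth of the complex is no sharp number here: in a double-zeta basis close partners borrow each other's basis functions, and that lowers both the complex and the transition state by a few kcal/mol against the separated molecules.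

Where does the step lead? It ends at `CC(C)[C@@H:7]([O-:5])[C:6](C)(C)[N+:9](=O)[O-]`, with the negative charge drawn on O5. The step has a 5.7 kcal/mol reaction energy in electronic energy between the minima at the two ends of the path at ωB97M-V/def2-TZVP//B3LYP-D3(BJ)/ma-def2-SVP (with p functions on hydrogen) in a conductor-like polarizable continuum model of dimethyl sulfoxide. The step shows an 8.7 kcal/mol reaction energy in electronic energy between the minima at the two ends of the path at B3LYP-D3(BJ)/ma-def2-SVP (with p functions on hydrogen) in a conductor-like polarizable continuum model of dimethyl sulfoxide.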